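Groups at the reacting atoms, as drawn, come first. In `Cc1ccc(/[CH:9]=[CH:7]/[CH2:4][B:5](C)C)cc1>>Cc1ccc([C@H:9]([B:5](C)C)[CH:7]=[CH2:4])cc1` the left side has C4 as a methylene carbon with boron B5 on it, and B5 carries two methyl groups besides. Next along the chain, C7 bears one hydrogen. C9 bears one hydrogen and the aromatic ring, whose own methyl group stands para to C9.

The step drawn here, read from left to right, is a 1,3-borotropic shift of an allylboron compound.

The left molecule is neutral, with three-coordinate boron and the three-carbon allyl chain C4, C7, C9. Its double bond lies between C7 and C9 and is drawn trans, with the aromatic ring directly on the C9 end and the methylene C4 on the C7 end. No atom carries a formal charge on either side. The two sides are isomers: C4, C7 and C9 keep their hydrogen counts, and the connections are what differ.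

One bond forms, one breaks, and two change order in the drawing. B5-C9 forms and B5-C4 breaks, so boron moves to the other end of the allyl chain. Along that chain, C4-C7 rises to a double bond and C7-C9 drops to a single bond.

What is new on the right: C9 is a saturated carbon bearing hydrogen, B5, the aromatic ring and a vinyl group, and it is drawn with a defined configuration, a stereocentre that the left molecule lacks. C4 is now the terminal methylene of that vinyl group. The two methyl groups on boron and the aromatic ring keep all their bonds.

Barriers from the reactant at its lowest located minimum, in electronic energy, in the gas phase, on geometries optimised at B3LYP-D3(BJ)/def2-SVP. This step's barrier reads 16.4 kcal/mol at B3LYP-D3(BJ)/def2-SVP and 13.1 kcal/mol at ωB97M-V/def2-TZVP, a move by -3.3 kcal/mol. Over 47 steps of the class, computed alike, that change has a median of -1.5 kcal/mol; its middle eight tenths run from -2.9 kcal/mol to -0.9 kcal/mol: this step lies under the lower end of that span. Add the class's median to a barrier at B3LYP-D3(BJ)/def2-SVP: in eight of ten or more of these steps the sum lay within 1.4 kcal/mol of the barrier at ωB97M-V/def2-TZVP; on a next step of the class allow for as much. This step's own sum, 14.9 kcal/mol, misses its barrier at ωB97M-V/def2-TZVP by 1.8 kcal/mol: more than the allowance.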